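The bonds to be made and broken in `C[C:4](C)(CC#N)[c:3]1[n:9][o:2][c:8](=O)[o:5]1>>C[C:4](C)(CC#N)[N:9]=[C:3]=[O:5].O=[C:8]=[O:2]` are these: C4-N9 forms; C4-C3, N9-O2 and C8-O5 break. As drawn, from left to right, this step is a loss of carbon dioxide from a dioxazolone to an isocyanate (the Lossen type).

What is the molecule on the left? `C[C:4](C)(CC#N)[c:3]1[n:9][o:2][c:8](=O)[o:5]1` is a dioxazolone, a five-membered ring that carries a carbonyl group and one branched substituent. Going round the ring, C3 is joined to N9, N9 to O2, O2 to C8, C8 to O5, and O5 back to C3. C8 holds the carbonyl oxygen.

What stands on C3 outside the ring? The substituent is attached through C4, which bears two methyl groups and a methylene group carrying the cyano group. C4 has no hydrogen.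

What stands on the right? `C[C:4](C)(CC#N)[N:9]=[C:3]=[O:5]` is the isocyanate: N9 is joined to C4 on one side and doubly bonded to C3 on the other, and C3 is doubly bonded to O5. `O=[C:8]=[O:2]` is carbon dioxide, made of C8, O2 and the carbonyl oxygen.

Where do the atoms of the ring end up? C4 passes from C3 to N9. C3-O5 rises to a double bond, and O2-C8 rises to a double bond.

The energies are electronic, in the gas phase; the geometries come from B3LYP-D3(BJ)/def2-SVP and stay the same at both levels; by reaction energy is meant the difference between the separate, relaxed molecules of the two sides.

From B3LYP/def2-SVP to B3LYP-D3(BJ)/def2-SVP this step's reaction energy goes from -46.2 kcal/mol to -42.3 kcal/mol; the shift is +3.9 kcal/mol.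

For this class (256 counted steps), the shift has a median of +3.5 kcal/mol, eight of ten from +3.2 kcal/mol to +4.2 kcal/mol; this step, one of those counted, lies inside that span.

With a further step of this class in hand, the estimate of the reaction energy at B3LYP-D3(BJ)/def2-SVP is the value at B3LYP/def2-SVP plus 3.5 kcal/mol; the margin is 0.7 kcal/mol, that span's farthest reach from its median; what the margin covers is the shift's spread among the counted steps, not the error of either level.

On this step: -46.2 kcal/mol plus 3.5 kcal/mol gives -42.7 kcal/mol, against -42.3 kcal/mol at B3LYP-D3(BJ)/def2-SVP; 0.4 kcal/mol apart, inside the margin.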